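Question: along what path does the step `COC(=O)[C:2]1=[C:3](c2ccc(Cl)cc2)[CH2:8][C:6](=[O:7])[CH2:5]1>>COC(=O)[C:2]([C:3](c1ccc(Cl)cc1)=[CH2:8])=[CH2:5].[C-:6]#[O+:7]` run, and how high is its barrier?

The ketone carbon C6 carries O7 and is bonded to two methylene carbons, C5 and C8. C5 is attached to C2, which bears the methyl ester group. C8 is attached to C3, which bears the para-chlorophenyl group. C2 and C3 are joined by the double bond of the ring. The ring of the ketone has five members, all of them carbon.

The step drawn here, read from left to right, is a cheletropic loss of carbon monoxide from a cyclic ketone to a diene.

Setting the two sides of the drawing against each other gives the bonds at stake. C8-C6 breaks and C5-C6 breaks, so C6 leaves the ring with O7 attached. C6-O7 rises to the triple bond of carbon monoxide. Taking C6 out of the ring leaves the chain C5, C2, C3, C8 of four carbon atoms. In that chain, C8-C3 rises to a double bond and C2-C5 rises to a double bond, and C3-C2 drops to a single bond. C5 and C8 are the two methylene ends of the diene, with the ester group on C2 and the para-chlorophenyl group on C3. No bond of the ester group or of the para-chlorophenyl group is among those that change.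

Three things are open. Where on the path does the transition state lie? Do C8-C6 and C5-C6 change together or one after the other? How high is the barrier?

Throughout, the level is B3LYP-D3(BJ)/def2-SVP in the gas phase and the energies are given in electronic energy, unless something else is named; a barrier is counted from the minimum at the reactant end of the path. The charges are IAO charges and the bond orders are of Wiberg's kind, in the IAO basis.

What there is to look at is the pair of bonds that tie C6 into the ring, with their lengths and their bond orders, at a point on the way up. 51% into the stretch of the path in which the bonds change, the electronic energy at B3LYP-D3(BJ)/def2-SVP in the gas phase stands at 53.8 kcal/mol above the minimum at the reactant end of the path; C8-C6 is 2.14 Å long (bond order 0.41), C5-C6 is 2.05 Å long (0.48).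

Next in view is the saddle point itself. The transition state comes at 54% of the stretch of the path in which the bonds change, and judged by how far the bond changes have come, the transition state is central.

Its height answers the third question. The saddle point carries a 54.1 kcal/mol barrier in electronic energy above the minimum at the reactant end of the path at B3LYP-D3(BJ)/def2-SVP in the gas phase. Beside it stands a 54.9 kcal/mol barrier in electronic energy above the minimum at the reactant end of the path at ωB97M-V/def2-TZVP//B3LYP-D3(BJ)/def2-SVP in the gas phase.

The remaining question concerns the timing of the two breaking bonds. C8-C6 is half changed at 46% of the stretch of the path in which the bonds change, and C5-C6 is half changed at 50% of that stretch. Along the path the bonds change in one stage.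

Now look again at C6 and its two ring neighbours, C8 and C5, at the last point taken along the stretch. 97% into the stretch of the path in which the bonds change, the electronic energy at B3LYP-D3(BJ)/def2-SVP in the gas phase stands at 40.2 kcal/mol above the minimum at the reactant end of the path; C8-C6 is 2.66 Å long (bond order 0.06), C5-C6 is 2.62 Å long (0.06).

The point at 97% of that stretch is not the path's end: its energy stands 11.4 kcal/mol above the minimum at the product end of the path. The whole step carries a 28.8 kcal/mol reaction energy in electronic energy between the minima at the two ends of the path at B3LYP-D3(BJ)/def2-SVP in the gas phase. B3LYP-D3(BJ)/def2-SVP puts this step's reaction energy too high: on the same geometries ωB97M-V/def2-TZVP gives +23.5 kcal/mol.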